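A: Take `C/[N:9]=[C:7](\C)[O:1][c:5]1ccccc1C(F)(F)F>>C[N:9]([C:7](C)=[O:1])[c:5]1ccccc1C(F)(F)F`: C5-N9 has to form and C5-O1 has to break, which moves the ring carbon C5 from the oxygen to the nitrogen.

B: And what happens to the atoms between them?

A: C7 stays bonded to both O1 and N9, and it keeps its methyl group in both structures. C7-N9 drops to a single bond and O1-C7 rises to a double bond. N9 carries a methyl group on both sides of the arrow, and the trifluoromethyl group stays on the ring carbon next to C5.

B: As drawn, from left to right, this step is a Chapman rearrangement.

A: Then the questions. How high is the saddle point that carries C5 from O1 to N9? When somebody quotes the barrier of this one saddle point, how many numbers can stand behind that word? Does the count move with the starting point, with the level, with the medium?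

B: Begin with the terms of the count.

A: What follows is electronic energy at ωB97M-V/def2-TZVP on geometries from B3LYP-D3(BJ)/def2-SVP in the gas phase wherever nothing else is named, with each barrier counted from the reactant at its lowest located minimum. On those terms the step has a barrier in electronic energy above the reactant at its lowest located minimum at ωB97M-V/def2-TZVP//B3LYP-D3(BJ)/def2-SVP in the gas phase that comes to 37.5 kcal/mol.

B: And the minimum at the reactant end of the path, as a starting point of its own?

A: That count gives a barrier in electronic energy above the minimum at the reactant end of the path at ωB97M-V/def2-TZVP//B3LYP-D3(BJ)/def2-SVP in the gas phase that comes to 37.5 kcal/mol.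

B: Now keep the geometries and change the level. What does each one give?

A: On the geometries optimised at B3LYP-D3(BJ)/def2-SVP, the saddle point's and those of the minima on both sides, the barrier in electronic energy above the reactant at its lowest located minimum in the gas phase comes to 36.7 kcal/mol at B3LYP-D3(BJ)/def2-SVP, 37.2 kcal/mol at B3LYP-D3(BJ)/6-31G(d), 39.0 kcal/mol at M06-2X/6-311+G(d,p), 35.2 kcal/mol at PBE0-D3(BJ)/def2-TZVP and 37.5 kcal/mol at ωB97M-V/def2-TZVP.

B: Take the shifts one at a time, each against the level of the geometry.

A: Set against B3LYP-D3(BJ)/def2-SVP, B3LYP-D3(BJ)/6-31G(d)//B3LYP-D3(BJ)/def2-SVP moves the barrier, counted from the reactant at its lowest located minimum, by 0.5 kcal/mol, which counts as about the same, both in electronic energy in the gas phase.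

B: The next one?

A: Set against B3LYP-D3(BJ)/def2-SVP, M06-2X/6-311+G(d,p)//B3LYP-D3(BJ)/def2-SVP raises the barrier, counted from the reactant at its lowest located minimum, by 2.3 kcal/mol, both in electronic energy in the gas phase.

B: And the third?

A: Set against B3LYP-D3(BJ)/def2-SVP, PBE0-D3(BJ)/def2-TZVP//B3LYP-D3(BJ)/def2-SVP lowers the barrier, counted from the reactant at its lowest located minimum, by 1.5 kcal/mol, both in electronic energy in the gas phase.

B: Last, the continuum models. What do they do to the count?

A: Here is the one solvent, with its two models. Going from the gas phase to a conductor-like polarizable continuum model of acetonitrile at B3LYP-D3(BJ)/def2-SVP, in electronic energy, lowers the barrier, counted from the reactant at its lowest located minimum, by 2.0 kcal/mol. Going from the gas phase to the SMD (solvation model based on density) continuum model of acetonitrile at B3LYP-D3(BJ)/def2-SVP, in electronic energy, lowers the barrier, counted from the reactant at its lowest located minimum, by 2.6 kcal/mol.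

B: And the other solvent?

A: It also comes with two models. Going from the gas phase to a conductor-like polarizable continuum model of toluene at B3LYP-D3(BJ)/def2-SVP, in electronic energy, lowers the barrier, counted from the reactant at its lowest located minimum, by 1.1 kcal/mol. Going from the gas phase to the SMD (solvation model based on density) continuum model of toluene at B3LYP-D3(BJ)/def2-SVP, in electronic energy, lowers the barrier, counted from the reactant at its lowest located minimum, by 1.7 kcal/mol.

B: Where does the step lead?

A: The path ends with a reaction energy of -16.3 kcal/mol in electronic energy between the minima at the two ends of the path at ωB97M-V/def2-TZVP//B3LYP-D3(BJ)/def2-SVP in the gas phase.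

B: The step also shows a reaction energy of -17.6 kcal/mol in electronic energy between the minima at the two ends of the path at B3LYP-D3(BJ)/def2-SVP in the gas phase.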